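In `[H]/[N:7]=[C:8](C)/[C:4](C)=[CH:2]/O.C[CH3:9]>>C/[C:8]([NH2:7])=[C:4](\C)[CH:2](O)[CH2:9]C`, C2-C9 and N7-H9 are the bonds to be made and C9-H9 is the bond to be broken. The steps classed with this one are steps that start from two molecules, taken from a public data set and computed anew; they share one pattern of bonds with it: a carbon-carbon bond forms, a hydrogen-nitrogen bond forms, a carbon-hydrogen bond breaks, a carbon-carbon single bond becomes a double bond, a carbon-carbon double bond becomes a single bond and a carbon-nitrogen double bond becomes a single bond. The class takes in which changing bonds share an atom and leaves out all else in a structure; in size the members go up to 9 non-hydrogen atoms. One partner, `[H]/[N:7]=[C:8](C)/[C:4](C)=[CH:2]/O`, is an open chain in which N7 is double-bonded to C8 and C4 is double-bonded to C2, with a single bond joining C8 and C4. N7 carries one hydrogen, C8 and C4 each carry a methyl group, and C2 carries a hydroxyl group and one hydrogen. The other partner, `C[CH3:9]`, is ethane: C9 bears a methyl group and three hydrogens, H9 among them. Ethane adds across the two ends of the chain, its carbon at one end and its hydrogen at the other. C8-N7 drops to a single bond, C4-C8 rises to a double bond and C2-C4 drops to a single bond. At the saddle point the reacting atoms C2, C4, C8, N7, H9 and C9 form a ring of six atoms. In the product `C[CH2:9][CH:2](O)/[C:4](C)=[C:8](/C)[NH2:7]`, C2 bears the hydroxyl group, one hydrogen and an ethyl group attached through C9; N7 is an amino nitrogen with two hydrogens on C8; and the new double bond between C4 and C8 has a methyl group at each carbon. The geometries come from B3LYP-D3(BJ)/def2-SVP; the barriers, electronic energies in the gas phase, count from the separated molecules. 40.6 kcal/mol at B3LYP-D3(BJ)/def2-SVP, 48.0 kcal/mol at ωB97M-V/def2-TZVP: this step's barrier moves by +7.4 kcal/mol between the two. Among the 51 steps of its class computed alike the median move is +7.4 kcal/mol; between +6.2 kcal/mol and +9.9 kcal/mol lie eight of ten: this step lies inside that span. For a next step of this class computed alike, add the class's median to its barrier at B3LYP-D3(BJ)/def2-SVP and allow 2.5 kcal/mol either way for the barrier at ωB97M-V/def2-TZVP: in the class itself that held for eight of ten or more of the steps. On this step itself the barrier at B3LYP-D3(BJ)/def2-SVP lies 7.4 kcal/mol from the one at ωB97M-V/def2-TZVP; the median added brings it to 48.0 kcal/mol, 0.0 kcal/mol away: within the allowance. This step is one of the 51 steps counted.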